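`C[Si](C)(C)c1cc[c:9](-[c:4]2[n:2][o:8][c:1](=O)[o:7]2)o1>>C[Si](C)(C)c1cc[c:9]([N:2]=[C:4]=[O:7])o1.O=[C:1]=[O:8]`

`O=[c:1]1[o:8][n:2][c:4](-[c:9]2ccc(C(F)(F)F)o2)[o:7]1>>O=[C:1]=[O:8].FC(F)(F)c1cc[c:9]([N:2]=[C:4]=[O:7])o1`

The pair shown is made of two reactions of a single class: from left to right as drawn, a loss of carbon dioxide from a dioxazolone to an isocyanate (the Lossen type) each time.

One substituent separates the two drawings: the trimethylsilyl member carries a trimethylsilyl group where the trifluoromethyl member carries a trifluoromethyl group. On the left-hand side of each reaction stands a single molecule, a furan joined at its carbon C9 to the carbon C4 of a dioxazolone ring. Read round that ring from C4, the atoms are N2, O8, C1 and O7, and C1 also carries a carbonyl oxygen outside the ring. On the right-hand side stand two molecules: carbon dioxide, made of C1, O8 and the carbonyl oxygen, and a furyl isocyanate, in which C9 carries the chain N2, C4, O7. In both members the new bond is C9-N2, which puts nitrogen on the furan where carbon stood. Three bonds are gone: C9-C4, N2-O8 and C1-O7. The dioxazolone ring is therefore gone as well. O8-C1 rises to a double bond in the carbon dioxide, and C4-O7 rises to a double bond in the isocyanate. The ring oxygen of the furan is bonded to C9 and to a second carbon, and the changed group sits on that second carbon. It is therefore on no atom whose bonds change and next to none, but further off, on both sides of each reaction.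

Both reaction energies are defined alike: the difference between the separate, relaxed molecules of the two sides, with the left-hand side subtracted; only the medium changes; the reaction energies stay electronic and at B3LYP-D3(BJ)/def2-SVP; lower means more negative or less positive, and a lower member is named only where the two differ by more than 1.0 kcal/mol; reactants and products keep their gas-phase structures, and the solvent model is applied to these in a single-point calculation.

In the gas phase the reaction energy of the trimethylsilyl member is -42.8 kcal/mol and that of the trifluoromethyl member -45.2 kcal/mol: the trifluoromethyl member is lower in reaction energy by 2.4 kcal/mol.

In a conductor-like polarizable continuum model of acetonitrile, -40.7 kcal/mol is computed as the reaction energy of the trimethylsilyl member, -43.2 kcal/mol as that of the trifluoromethyl member; the trifluoromethyl member's reaction energy is the lower of the two, by 2.5 kcal/mol.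

The difference, the trifluoromethyl member's reaction energy less the trimethylsilyl member's, is itself a reaction energy: that of a formal exchange, the trifluoromethyl member's reaction run forwards and the trimethylsilyl member's run backwards.

Between the gas phase and the conductor-like model of acetonitrile the shifts in reaction energy are +2.1 kcal/mol for the trimethylsilyl member, +2.0 kcal/mol for the trifluoromethyl member: the difference goes from -2.4 kcal/mol to -2.5 kcal/mol, a change of 0.1 kcal/mol.

Within the class (269 counted pairs from 190 reactions), by size, reaction energies shift by 1.1 kcal/mol in the median and differences change by 0.2 kcal/mol; eight in ten differences change by no more than 0.5 kcal/mol; of 104 pairs with a lower member in the gas phase, that member is still the lower in the conductor-like model of acetonitrile in 96, the other one in none, and the call is too close in 8; this pair was itself counted.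

Looking ahead to the next pair of this class, carry the difference in the gas phase over unchanged; eight times out of ten the difference in the conductor-like model of acetonitrile lies within 0.5 kcal/mol of that; of the 104 ranked pairs the ranking survives in 96; one reaction energy alone shifts by 1.1 kcal/mol in the median, at least double the 0.2 kcal/mol of a difference; whether the continuum model is right in itself, these counts do not say.

For this pair the rule is off by 0.1 kcal/mol, a miss within the 0.5 kcal/mol that covers eight pairs in ten; in the gas phase as in the conductor-like model of acetonitrile, the lower reaction energy belongs to the trifluoromethyl member.

How often such an estimate holds was counted on some computed cases of the class; for further cases it may hold less often.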